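Start with what sits on the reacting carbons. The diene `[CH2:9]=[CH:8][C:4](=[CH2:7])Cl` carries a chlorine on C4, an inner carbon of its four-carbon chain; both of its ends, C7 and C9, are plain methylene groups. The alkene partner `[CH2:3]=[CH:5]C(N)=O` has a primary amide group on C5, and C3 is an unsubstituted methylene end. In the drawn reaction C9-C5 forms and C7-C3 forms. C8-C4 rises to a double bond, while C9-C8, C4-C7 and C3-C5 drop to single bonds. The product `NC(=O)[C@H]1CC=C(Cl)CC1` is a cyclohexene with the chlorine on its double bond and the amide group on a saturated ring carbon. At the transition state the reacting atoms form a ring of six atoms, in the exo shape, with the amide carbonyl turned s-cis to the reacting C3-C5 double bond.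

The forecaster reasoned that the amide carbonyl pulls electron density out of the alkene and makes it the accepting partner. It reasoned that the chlorine perturbs the diene only weakly and that this pairing of ends should be the electronically better one. It expected the exo shape to cost something, and it expected the s-cis amide to stay conjugated with the reacting alkene. The barrier should therefore come out below that of an unsubstituted diene with an unsubstituted alkene. For the reaction energy, the forecaster argued that trading pi bonds for sigma bonds should release a lot of energy, and it thought that the amide's lost conjugation would trim the gain.

One convention before any energy: energies are given in electronic energy at ωB97M-V/def2-TZVP//B3LYP-D3(BJ)/def2-SVP in the gas phase, unless something else is named, and a barrier is counted from the separated molecules. For the climb to the saddle point the calculation finds a 16.4 kcal/mol barrier in electronic energy above the separated molecules at ωB97M-V/def2-TZVP//B3LYP-D3(BJ)/def2-SVP in the gas phase. The blind forecast of 18.5 kcal/mol for the barrier in electronic energy above the separated molecules at ωB97M-V/def2-TZVP//B3LYP-D3(BJ)/def2-SVP in the gas phase lies 2.1 kcal/mol over the calculated value. Across the whole step the result is a reaction energy of -48.3 kcal/mol in electronic energy between the separate, relaxed molecules of the two sides at ωB97M-V/def2-TZVP//B3LYP-D3(BJ)/def2-SVP in the gas phase. As for that energy change, the blind forecast of -39.0 kcal/mol for the reaction energy in electronic energy between the separate, relaxed molecules of the two sides at ωB97M-V/def2-TZVP//B3LYP-D3(BJ)/def2-SVP in the gas phase lies 9.3 kcal/mol over the calculated value.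

The same saddle point carries other figures once the kind of energy changes. With the vibrations at their ground level included, going from electronic energy to electronic energy with zero-point energy at B3LYP-D3(BJ)/def2-SVP in the gas phase raises the barrier, counted from the separated molecules, by 1.9 kcal/mol. The enthalpy of activation is the heat content of the transition state minus that of the starting materials, thermal energy included. For this quantity, going from electronic energy to enthalpy at B3LYP-D3(BJ)/def2-SVP in the gas phase raises the barrier, counted from the separated molecules, by 1.1 kcal/mol. The free-energy version is a 31.2 kcal/mol barrier in free energy (harmonic, 1 atm) above the separated molecules at ωB97M-V/def2-TZVP//B3LYP-D3(BJ)/def2-SVP in the gas phase. Treating the low modes differently leaves a 31.8 kcal/mol barrier in free energy (low modes after Grimme, 1 atm) above the separated molecules at ωB97M-V/def2-TZVP//B3LYP-D3(BJ)/def2-SVP in the gas phase. Changing the standard state as well leads to a 29.9 kcal/mol barrier in free energy (low modes after Grimme, 1 M) above the separated molecules at ωB97M-V/def2-TZVP//B3LYP-D3(BJ)/def2-SVP in the gas phase.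

There remains the starting point of the count. The two partners form a complex on the way to the saddle point, and from there the climb is an 18.8 kcal/mol barrier in electronic energy above the complex of the two partners at ωB97M-V/def2-TZVP//B3LYP-D3(BJ)/def2-SVP in the gas phase.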